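The forecaster in this case saw the structures, the bonds that change, the level and the medium. It saw no number of the calculation, so it could not see how high the barrier is or how long any bond is at the transition state. The reaction as drawn is `[CH2:8]=[CH:7][CH:3]=[CH2:9].C[C:4]1=[CH:1]CCCC1=O>>C[C@:4]12C(=O)CCC[C@H:1]1[CH2:9][CH:3]=[CH:7][CH2:8]2`. As drawn, from left to right, this step is a Diels-Alder reaction. In the drawing, partner A is `[CH2:8]=[CH:7][CH:3]=[CH2:9]`, which bears C3, C7, C8 and C9, and partner B is `C[C:4]1=[CH:1]CCCC1=O`, which bears C1 and C4. C4 carries a methyl group and the carbonyl carbon, and C1 carries a hydrogen. Closing C8-C4 and C9-C1 makes a new six-membered ring of C8, C7, C3, C9, C1 and C4, fused to the old six-membered ring at C4 and C1. In the product C7-C3 rises to a double bond, C8-C7 and C3-C9 drop to single bonds, and C4-C1 drops to a single bond.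

From the structures one would expect the two ends of partner B to differ. The forecaster reasoned that C1 would be the electron-poor end of the enone because conjugation with the carbonyl should polarize it. The forecaster expected C9 to reach C1 first and to form the more advanced bond. It reasoned that C8-C4 should lag well behind because C4 would carry a methyl group and the carbonyl carbon and would become fully substituted. It expected C9-C1 to be the shorter forming bond at the transition state and C8-C4 to be stretched out. The forecaster reasoned that the methyl group on C4 would obstruct approach and raise the barrier. It reasoned that the diene would bring no activating group. The forecaster reasoned that the forming bonds would still be long and the enone's double bond only partly rehybridized, while the shorter bond would already be substantially developed. It concluded that the transition state would be central.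

The calculation's transition state is exo, and its reacting atoms form a ring of six atoms. Of the two forming bonds, the optimised structure has C9-C1 at 2.11 Å at the transition state. The forecast of 2.15 Å for C9-C1 came out 0.04 Å too long, which counts as a hit. The bond to the methyl-bearing carbon appears as C8-C4 at 2.42 Å. The forecast of 2.45 Å for C8-C4 came out 0.03 Å too long, which counts as a hit. The finished bonds are C9-C1 at 1.55 Å at the product end of the path and C8-C4 at 1.57 Å.

The height of the climb is the next question. For its energies, here the level is ωB97M-V/def2-TZVP//B3LYP-D3(BJ)/def2-SVP in the gas phase, energies are told in electronic energy and a barrier is measured from the separated molecules, save where something else is named. On the cost of reaching this geometry, the electronic distortion energy of partner B at B3LYP-D3(BJ)/def2-SVP in the gas phase, 13.9 kcal/mol, is smaller than that of partner A, 21.9 kcal/mol. Set against that cost is an electronic interaction energy of -19.7 kcal/mol between the two distorted partners at the transition state at B3LYP-D3(BJ)/def2-SVP in the gas phase. One figure for the climb is a barrier of 16.0 kcal/mol at B3LYP-D3(BJ)/def2-SVP in the gas phase, in electronic energy, above the separated molecules. The second figure is a barrier of 22.3 kcal/mol at ωB97M-V/def2-TZVP//B3LYP-D3(BJ)/def2-SVP in the gas phase, in electronic energy, above the separated molecules. The blind forecast of 24.0 kcal/mol for the barrier in electronic energy above the separated molecules at ωB97M-V/def2-TZVP//B3LYP-D3(BJ)/def2-SVP in the gas phase came out 1.7 kcal/mol too high, which counts as a hit.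

The frontier orbitals of the separated molecules come next. Partner A has the HOMO of partner A at -6.5 eV at B3LYP-D3(BJ)/def2-SVP and the LUMO of partner A at -1.0 eV at B3LYP-D3(BJ)/def2-SVP. Partner B has the HOMO of partner B at -6.6 eV at B3LYP-D3(BJ)/def2-SVP and the LUMO of partner B at -1.4 eV at B3LYP-D3(BJ)/def2-SVP. Across the pair, the gap from the HOMO of partner B to the LUMO of partner A at B3LYP-D3(BJ)/def2-SVP, 5.6 eV, is larger than the gap from the HOMO of partner A to the LUMO of partner B at B3LYP-D3(BJ)/def2-SVP, 5.1 eV.

What remains is how far the bonds have come, and the bond orders are of Wiberg's kind, in the IAO basis and the charges are IAO charges, at B3LYP-D3(BJ)/def2-SVP. In the charges, partner A has given up 0.05 e of charge at the transition state, and partner B has taken up 0.05 e of charge at the transition state. The forming bonds show a C9-C1 bond order of 0.45 at the transition state and a C8-C4 bond order of 0.28. Within the old framework of partner A stand a C7-C3 bond order of 1.38, a C8-C7 bond order of 1.54 and a C3-C9 bond order of 1.45. In partner B the calculation has a C4-C1 bond order of 1.38. C9-C1 has covered 46% of the way to its product bond order, and C8-C4 has covered 29% of the way to its product bond order. On average the two forming bonds stand at 37% of their change in bond order. The path has a single stage. The blind forecast that the transition state would be central does not hold: this is an early transition state.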